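`[N-:7]=[N+:4]=[O:2].CC(=O)[C:8]1=[CH:1]C(=O)C=CC1=O`
`[N-:7]=[N+:4]=[O:2].CC(=O)C1=CC(=O)[CH:9]=[CH:10]C1=O`

The question is how high the barrier stands on each of the four paths by which nitrous oxide, `[N-:7]=[N+:4]=[O:2]`, can add across a ring double bond of the acetyl-substituted quinone `CC(=O)C1=CC(=O)C=CC1=O`, and what distinguishes their transition states.

As drawn, the six-membered ring of the quinone carries two ring carbonyl groups and two carbon-carbon double bonds. One double bond, C1-C8, has the acetyl group on C8 and a hydrogen on C1, and a ring carbonyl stands next to each of its carbons. The other, C9-C10, has a hydrogen on each carbon, and here too a ring carbonyl stands next to each carbon. The carbonyl beside C10 has the acetyl-bearing C8 as its other neighbour, while the carbonyl beside C9 has C1 as its other neighbour. Nitrous oxide has N7 and O2 as its two ends, with N4 between them.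

Each end must bond to one carbon of a double bond, so two double bonds and two orientations make four paths. On path 1, N7-C1 and O2-C8 form, giving `CC(=O)[C@@:8]12[O:2][N:4]=[N:7][C@@H:1]1C(=O)C=CC2=O`. On path 2, N7-C8 and O2-C1 form, giving `CC(=O)[C@:8]12[N:7]=[N:4][O:2][C@H:1]1C(=O)C=CC2=O`. On path 3, N7-C10 and O2-C9 form, giving `CC(=O)C1=CC(=O)[C@H:9]2[O:2][N:4]=[N:7][C@H:10]2C1=O`. On path 4, N7-C9 and O2-C10 form, giving `CC(=O)C1=CC(=O)[C@H:9]2[N:7]=[N:4][O:2][C@H:10]2C1=O`. Every product holds a new five-membered ring made of two carbons, O2, N4 and N7.

The forecaster reasoned that N7 would be the nucleophilic end (probably a mistake, as in nitrous oxide that end is usually taken to be the oxygen) and that C1-C8 would be the more electron-deficient double bond. The forecaster judged that C1 would be the most electrophilic carbon. The forecaster expected that path 1 would have the lowest barrier because N7 would reach C1. The forecaster judged that path 2 would have the highest barrier because N7 would have to reach the acetyl-bearing C8 and the supposedly less nucleophilic O2 would have to attack C1. The forecaster expected that paths 3 and 4 would lie close together between these two because C9-C10 should be less activated. The forecaster thought that path 4 would lie just below path 3 because C9 should be the slightly better electrophile.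

Throughout, energies are given in electronic energy at ωB97M-V/def2-TZVP//B3LYP-D3(BJ)/def2-SVP in the gas phase, unless something else is named, and a barrier is counted from the separated molecules. On the order of the four barriers, the blind forecast that the barriers would rise in the order path 1, path 4, path 3 and path 2 does not hold: in rising order of the barrier in electronic energy above the separated molecules at ωB97M-V/def2-TZVP//B3LYP-D3(BJ)/def2-SVP in the gas phase: path 2, 27.9 kcal/mol; path 1, 29.3 kcal/mol, and path 3, 29.6 kcal/mol, and path 4, 29.6 kcal/mol, about the same.

At each transition state the reacting atoms form a ring of five atoms. How far the new bonds have come needs a measure: bond orders are Wiberg bond orders in the IAO basis, at B3LYP-D3(BJ)/def2-SVP. The transition state is central in all four paths. Path 1 shows 2.08 Å for O2-C8 and 1.86 Å for N7-C1 at the transition state of path 1, and on average the two forming bonds stand at 45% of their change in bond order. Path 2 shows 1.91 Å for O2-C1 and 2.02 Å for N7-C8 at the transition state of path 2, and on average the two forming bonds stand at 47% of their change in bond order. Path 3 shows 2.00 Å for O2-C9 and 1.94 Å for N7-C10 at the transition state of path 3, and on average the two forming bonds stand at 46% of their change in bond order. Path 4 shows 1.99 Å for O2-C10 and 1.94 Å for N7-C9 at the transition state of path 4, and on average the two forming bonds stand at 46% of their change in bond order.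

For the two orientations on the acetyl-bearing double bond, the verdict is this pair of statements. Path 2 is favoured over path 1, of the paths computed. In the calculation, the barrier in electronic energy above the separated molecules at ωB97M-V/def2-TZVP//B3LYP-D3(BJ)/def2-SVP in the gas phase of path 1 lies 1.4 kcal/mol above that of path 2. The whole series spans a range of 1.7 kcal/mol between the lowest and the highest value of the barrier in electronic energy above the separated molecules at ωB97M-V/def2-TZVP//B3LYP-D3(BJ)/def2-SVP in the gas phase in the series.

Inside a single transition state, the two new bonds can be set against each other. At the transition state of path 1, N7-C1 is further along than O2-C8. By contrast, O2-C1 and N7-C8 are about equally far along at the transition state of path 2. As for synchronicity, in rising order of the synchronicity at the transition state: path 1, 0.78; path 3, 0.91, and path 4, 0.91, about the same; path 2, 0.97.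

Each path ends at its own product, and the calculation has a reaction energy of -2.8 kcal/mol in electronic energy between the separate, relaxed molecules of the two sides at ωB97M-V/def2-TZVP//B3LYP-D3(BJ)/def2-SVP in the gas phase on path 1. Next comes a reaction energy of -1.9 kcal/mol in electronic energy between the separate, relaxed molecules of the two sides at ωB97M-V/def2-TZVP//B3LYP-D3(BJ)/def2-SVP in the gas phase on path 2. Then comes a reaction energy of -1.5 kcal/mol in electronic energy between the separate, relaxed molecules of the two sides at ωB97M-V/def2-TZVP//B3LYP-D3(BJ)/def2-SVP in the gas phase on path 4. Beside these stands a reaction energy of -1.2 kcal/mol in electronic energy between the separate, relaxed molecules of the two sides at ωB97M-V/def2-TZVP//B3LYP-D3(BJ)/def2-SVP in the gas phase on path 3.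

A second set of barriers completes the comparison, beginning with a barrier of 24.6 kcal/mol in electronic energy above the separated molecules at B3LYP-D3(BJ)/def2-SVP in the gas phase on path 2. Next comes a barrier of 24.8 kcal/mol in electronic energy above the separated molecules at B3LYP-D3(BJ)/def2-SVP in the gas phase on path 1. Then comes a barrier of 26.0 kcal/mol in electronic energy above the separated molecules at B3LYP-D3(BJ)/def2-SVP in the gas phase on path 3. Beside these stands a barrier of 26.1 kcal/mol in electronic energy above the separated molecules at B3LYP-D3(BJ)/def2-SVP in the gas phase on path 4.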